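The forecaster could see the two drawn structures, the list of bonds that change, and nothing that comes out of a computer. The starting material is `C[C@@H:4]([CH:2]=[O:9])[C:3](N)=O`, an aldehyde and a primary amide hung on the same carbon, C4, which also carries a methyl group. The product is `C/C=C/OC(N)=O`. Written with labels the step is `C[C@@H:4]([CH:2]=[O:9])[C:3](N)=O>>C/[CH:4]=[CH:2]/[O:9][C:3](N)=O`. Reading the drawings, the amide carbon C3 moves from carbon to oxygen: C4-C3 breaks and O9-C3 forms. Alongside that, C4-C2 rises to a double bond and C2-O9 drops to a single bond. The reacting atoms C4, C2, O9 and C3 form a ring of four atoms at the transition state.

The forecaster reasoned that such a small ring with two partial bonds to one carbon would be costly. It also reasoned that two things should ease the shift. The forecaster thought that C3 would turn cation-like as it leaves C4, and that the amide nitrogen and oxygen would support it. The forecaster pictured the piece left behind as enolate-like, with its negative charge expected to spread onto O9. Weighing cost against relief, it expected a barrier that is appreciable but still reachable. The forecaster argued that breaking and forming should be coupled, and that the bonds traded would be of like strength. The forecaster concluded that the transition state would lie near the midpoint. It expected the breaking bond to be only a shade longer than the forming one.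

Now to the optimised geometry. The bond that has to go starts as C4-C3 at 1.54 Å at the reactant end of the path. At the saddle point the calculation finds C4-C3 at 2.18 Å at the transition state. On that distance, the forecast of 2.05 Å for C4-C3 is 0.13 Å shorter than the calculated value and counts as a hit. The new link to oxygen appears as O9-C3 at 1.87 Å, on its way to O9-C3 at 1.36 Å at the product end of the path. The blind forecast of 1.95 Å for O9-C3 at the transition state is 0.08 Å longer than the calculated value and counts as a hit. The gap between the breaking and forming bond lengths, though, is wider than the forecaster expected. The structure is a proper saddle point with a single imaginary frequency of 729i cm-1.

How far have the bonds come? A word on definitions: charges are IAO charges and bond orders are Wiberg bond orders in the IAO basis, at B3LYP-D3(BJ)/def2-SVP. The two ring bonds to the migrating carbon show up as C4-C3 with a bond order of 0.32 at the transition state and O9-C3 with a bond order of 0.41. The other two sides of the ring are C4-C2 with a bond order of 1.38 and C2-O9 with a bond order of 1.44. In terms of progress, C4-C3 stands at 67% of its change in bond order, while O9-C3 stands at 41% of its change in bond order. The two forming and breaking bonds have made 54% of their change in bond order on average. Regarding where that puts the saddle point, the blind forecast that the transition state would be central holds: this is a central transition state.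

What remains is the height of the climb. For the energies, barriers are counted from the minimum at the reactant end of the path; unless something else is named they are given in electronic energy, in the gas phase, at ωB97M-V/def2-TZVP//B3LYP-D3(BJ)/def2-SVP. The products come out with a reaction energy in electronic energy between the minima at the two ends of the path at ωB97M-V/def2-TZVP//B3LYP-D3(BJ)/def2-SVP in the gas phase that comes to 6.8 kcal/mol. For the shift itself the computed result is a barrier in electronic energy above the minimum at the reactant end of the path at ωB97M-V/def2-TZVP//B3LYP-D3(BJ)/def2-SVP in the gas phase that comes to 67.1 kcal/mol. Against this number, the blind forecast of 35.0 kcal/mol for the barrier in electronic energy above the minimum at the reactant end of the path at ωB97M-V/def2-TZVP//B3LYP-D3(BJ)/def2-SVP in the gas phase lies 32.1 kcal/mol under the calculated value.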